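Student: How high is the barrier when the two hydroxyl groups of `C[C@H](O)[C@@H](N)O` trade places, and what does the transition state look like?

Tutor: Let us begin with what the forecaster could see, and what not. It had the two structures, reactant `C[C@H:7]([OH:9])[C@@H:1](N)[OH:2]` and product `C[C@@H:7]([OH:2])[C@H:1](N)[OH:9]`, the bonds that change, and the method to be used. It had no energy, no length and no bond order from the calculation.

Read the structures yourself before we go on. C1 carries the amino group and the hydroxyl oxygen O2. C7 carries the methyl group and the hydroxyl oxygen O9. C1 and C7 are joined to each other on both sides of the arrow. In the product O2 is attached to C7 and O9 is attached to C1. Two bonds break, C1-O2 and C7-O9, and two bonds form, C1-O9 and C7-O2. The reacting atoms C1, O2, C7 and O9 make a ring of four atoms at the transition state.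

From this the forecaster reasoned that both oxygens would have to bridge the two carbons in the same motion. It reasoned that a neutral molecule with all electrons paired should offer nothing to support such bridging oxygens. The forecaster judged a neutral hydroxyl oxygen to be a poor migrating group, and it thought that neither the amino group nor the methyl group could bring the cost down by much. A very large barrier was therefore expected.

On the look of the saddle point, the forecaster argued that reactant and product should lie close in energy, since they would differ only in which oxygen is attached to which carbon. It concluded that the transition state should be central. The forecaster pictured each bridging oxygen at roughly equal distance from both carbons, and it guessed the two breaking bonds from that image. C1-O2 was expected to be the slightly longer of the two, because the forecaster thought the amino group would support the loosening at C1.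

Now to the geometry. In the starting minimum the optimised structure has C1-O2 measuring 1.41 Å at the reactant end of the path and C7-O9 measuring 1.42 Å. At the saddle point the bond from the carbon with the amino group appears as C1-O2 measuring 2.07 Å at the transition state. On this distance, the forecast of 2.05 Å for C1-O2 came out 0.02 Å too short, which counts as a hit. Its partner on the carbon with the methyl group appears as C7-O9 measuring 1.94 Å. The forecast of 2.00 Å for C7-O9 came out 0.06 Å too long, which counts as a hit. The two new contacts complete the ring, and here C7-O2 at the transition state, 1.91 Å, is shorter than C1-O9, 2.10 Å.

The motion across the saddle point belongs to a single imaginary frequency of 785i cm-1. As for the course of the path, the path runs in one stage.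

Next, the energy, which needs a convention: barriers are counted from the minimum at the reactant end of the path; unless something else is named they are given in electronic energy, in the gas phase, at ωB97M-V/def2-TZVP//B3LYP-D3(BJ)/def2-SVP. The two ends of the path are separated by a reaction energy of -1.6 kcal/mol in electronic energy between the minima at the two ends of the path at ωB97M-V/def2-TZVP//B3LYP-D3(BJ)/def2-SVP in the gas phase. For a view across methods, another functional on the same geometries yields a barrier of 87.4 kcal/mol in electronic energy above the minimum at the reactant end of the path at M06-2X/def2-TZVP//B3LYP-D3(BJ)/def2-SVP in the gas phase. The climb at the reference method comes out as a barrier of 81.5 kcal/mol in electronic energy above the minimum at the reactant end of the path at ωB97M-V/def2-TZVP//B3LYP-D3(BJ)/def2-SVP in the gas phase. Regarding that height, the blind forecast of 95.0 kcal/mol for the barrier in electronic energy above the minimum at the reactant end of the path at ωB97M-V/def2-TZVP//B3LYP-D3(BJ)/def2-SVP in the gas phase came out 13.5 kcal/mol too high.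

What remains is how far each bond has come at the top. A word on the quantities used: the charges are IAO charges and the bond orders are of Wiberg's kind, in the IAO basis, at B3LYP-D3(BJ)/def2-SVP. For the breaking bonds, C1-O2 stands at 74% of its change in bond order at the transition state, and C7-O9 stands at 61% of its change in bond order. For the forming bonds, C1-O9 stands at 23% of its change in bond order, and C7-O2 stands at 40% of its change in bond order. Over the whole ring, the four forming and breaking bonds have made 49% of their change in bond order on average. On where the saddle point lies along the path, the blind forecast that the transition state would be central holds: the saddle point is central.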